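`C=[CH:5][N:4](N)C[CH:8]=[O:3]`

The forecaster pictured the vinyl carbon C5 passing from N4 to O3 while the nitrogen closed onto C8. That is what the drawn structures ask for. In `C=[CH:5][N:4](N)C[CH:8]=[O:3]` the nitrogen N4 carries a vinyl group, an amino group and a methylene group that leads on to the aldehyde carbon C8. In `C=[CH:5][O:3][CH:8]1C[N:4]1N` the vinyl group stands on oxygen, and N4, C8 and the methylene carbon make up a ring of three atoms. N4-C8 forms, C5-O3 forms, N4-C5 breaks, and C8-O3 drops to a single bond.

What would such a step cost? The forecaster reasoned that the reactant would give up the conjugation between the vinyl group and N4. It thought the small ring would be expensive to build, and it judged that the vinyl ether would offer poorer stabilisation than the enamine. The forecaster argued that the amino group on N4 should help the attack on C8 and should weaken N4-C5, but it expected this help to fall short of the cost. The barrier was therefore expected to be high. The forecaster inferred that a saddle point on a costly route to a costly product should look like that product. It expected the migrating carbon to hang at a long distance from both heteroatoms, with the breaking bond stretched beyond the forming one.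

What has to be known before any of this can be tested? The geometry of the saddle point comes before everything else. In the optimised structure the reacting atoms N4, C5, O3 and C8 close a ring of four atoms, and the vibrational analysis shows a single imaginary frequency of 637i cm-1. Which bonds carry that motion? In the mode, of the stretching of the three forming and breaking bonds in the imaginary mode, C5-O3 makes up 59%, and of the stretching of the three forming and breaking bonds in the imaginary mode, N4-C5 makes up 36%.

How long is the new bond to oxygen at that point? The computed geometry has a C5-O3 distance of 1.72 Å at the transition state. The forecast of 1.95 Å for C5-O3 came out 0.23 Å too long. For scale, the finished vinyl ether shows a C5-O3 distance of 1.36 Å at the product end of the path.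

Where does the departing bond stand? It starts from an N4-C5 distance of 1.39 Å at the reactant end of the path, and at the top of the path the structure shows an N4-C5 distance of 1.70 Å at the transition state. On this distance, the forecast of 2.10 Å for N4-C5 came out 0.40 Å too long.

The ring bond remains to be asked about. The calculation finds an N4-C8 distance of 1.49 Å, set against an N4-C8 distance of 1.45 Å at the product end of the path.

Lengths alone do not say how much bonding has been exchanged, and a second measure is needed. Its definition comes with it: charges are IAO charges and bond orders are Wiberg bond orders in the IAO basis, at B3LYP-D3(BJ)/def2-SVP. By that measure N4-C8 has covered 86% of the way to its product bond order at the transition state, while C5-O3 has covered 52% of the way to its product bond order. For the bond to the vinyl carbon, N4-C5 has covered 45% of the way to its product bond order. Over the set, the three forming and breaking bonds have made 61% of their change in bond order on average. As to the place of the saddle point on the path, the blind forecast that the transition state would be late holds: the saddle point is late.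

One question is left: how high is the top? An energy means something only with its convention stated, and here the level is M06-2X/def2-TZVP//B3LYP-D3(BJ)/def2-SVP in the gas phase and the energies are given in electronic energy, unless something else is named; a barrier is counted from the minimum at the reactant end of the path. The product end lies at a reaction energy of 21.4 kcal/mol in electronic energy between the minima at the two ends of the path at M06-2X/def2-TZVP//B3LYP-D3(BJ)/def2-SVP in the gas phase. The climb to the ring of four atoms is a barrier in electronic energy above the minimum at the reactant end of the path at M06-2X/def2-TZVP//B3LYP-D3(BJ)/def2-SVP in the gas phase that comes to 79.1 kcal/mol. The blind forecast of 48.0 kcal/mol for the barrier in electronic energy above the minimum at the reactant end of the path at M06-2X/def2-TZVP//B3LYP-D3(BJ)/def2-SVP in the gas phase came out 31.1 kcal/mol too low.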